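`N=[C:4]=[CH2:8].[H]/N=[C:3](/C#N)[NH2:9]`

The bonds to be made and broken, C8-C3, C4-N9 and C3-N9, are read from the reaction `N=[C:4]=[CH2:8].[H]/N=[C:3](/C#N)[NH2:9]>>[H]/N=[C:4](/[CH2:8]/[C:3](C#N)=N\[H])[NH2:9]`. This step is classed by the bonds that change in it: a carbon-carbon bond forms, a carbon-nitrogen bond forms, a carbon-nitrogen bond breaks and a carbon-carbon double bond becomes a single bond; the other members are steps that start from two molecules, taken from a public data set and computed anew, that share this pattern. Of a structure only the changing bonds, and which of them have an atom in common, decide on membership; 10 non-hydrogen atoms is the largest member's size.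

One molecule, `[CH2:8]=[C:4]=N`, is the parent ketenimine: the methylene carbon C8, with its two hydrogens, is double-bonded to the central carbon C4, and C4 is in turn double-bonded to a nitrogen that bears one hydrogen. C4 carries no hydrogen of its own. The other molecule, `[H]/N=[C:3](\[NH2:9])C#N`, is an amidine with a cyano group on its central carbon: C3 bears that cyano group, an imine nitrogen with one hydrogen and the amino nitrogen N9, which has two hydrogens. The new bond C8-C3 joins the methylene end of the one molecule to the central carbon of the other. The new bond C4-N9 attaches the amino group to the ketenimine's central carbon, and C3-N9 breaks. C8-C4 drops to a single bond. At the saddle point C3, C8, C4 and N9 are the reacting atoms of a ring of four atoms, three carbons and one nitrogen. The product `[H]/N=[C:4](\[NH2:9])[CH2:8]/[C:3](C#N)=N\[H]` has C8 as a methylene bridge between C4 and C3: C4 now bears the amino group beside its imine nitrogen, and C3 now bears C8 in place of it.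

The geometries come from B3LYP-D3(BJ)/def2-SVP; the barriers, electronic energies in the gas phase, count from the separated molecules. This step's barrier reads 51.7 kcal/mol at B3LYP/def2-SVP and 45.3 kcal/mol at B3LYP-D3(BJ)/def2-SVP, a move by -6.4 kcal/mol. Eight of ten of the 217 steps of its class computed alike show a move between -9.3 kcal/mol and -5.9 kcal/mol, with a median of -7.1 kcal/mol: this step lies inside that span. For a next step of this class computed alike, add the class's median to its barrier at B3LYP/def2-SVP and allow 2.2 kcal/mol either way for the barrier at B3LYP-D3(BJ)/def2-SVP: in the class itself that held for eight of ten or more of the steps. With nothing added this step's barriers at B3LYP/def2-SVP and at B3LYP-D3(BJ)/def2-SVP lie 6.4 kcal/mol apart; the sum with the median, 44.6 kcal/mol, is 0.7 kcal/mol off, within the allowance. This step belongs to the 217 steps counted.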